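Student: How would I estimate the barrier and the key distances at the saddle point for this fragmentation?

Here is the problem as it is set. Take the step `[H]/N=C/[C:5](=[CH2:3])[CH2:8][C:2](C)(O)[NH2:4]>>[H]/[N:4]=[C:2](/C)O.[H]/N=C/[C:5]([CH3:3])=[CH2:8]`. How high is the barrier above the reactant, and how long are C3-H4, N4-H4 and C2-C8 at the transition state? The answer is wanted in the following convention. The RGD1 data set reports no path followed from this saddle point at a DFT level; it assigned the saddle point to this reaction with a trained classifier. The saddle point and the energies are the set's: electronic energies at B3LYP-D3/TZVP in the gas phase, each side as the set optimised it, each molecule on its own. Ours, at B3LYP-D3(BJ)/def2-SVP on the set's geometries, are the bond orders (Wiberg, IAO basis) and the IAO charges.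

Begin with the drawn structures. In the reactant, H4 sits on the amino nitrogen N4, which is bonded to C2. That carbon also carries a methyl group and a hydroxyl group, and it is bonded to the methylene C8. C8 is attached to C5, and C5 bears the terminal methylene C3 and an imine group. Between reactant and products C3-H4 forms, N4-H4 breaks and C2-C8 breaks. C2-N4 rises to a double bond, C8-C5 rises to a double bond, and C5-C3 drops to a single bond. The reacting atoms H4, N4, C2, C8, C5 and C3 form a ring of six atoms at the transition state.

How high should the barrier be? The forecaster reasoned from the related fragmentation of homoallylic alcohols and thought that an amine analogue would usually be costlier. It reasoned that the hydroxyl group on C2 would support the developing double bond to nitrogen. It thought that the imine group on C5 would stabilise negative charge on the allyl fragment, and that the methyl group would weaken the bond to be cleaved. The forecaster also assumed that the functional would give slightly low barriers. For the hydrogen, the forecaster expected a position roughly between its two partners, somewhat nearer nitrogen.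

Now the numbers for this case. The calculation gives a 49.5 kcal/mol barrier above the reactant. The blind forecast of 36.0 kcal/mol for the barrier came out 13.5 kcal/mol too low. The two sides differ by a 7.6 kcal/mol reaction energy. For the back reaction there is a reverse barrier above the separate products that comes to 41.8 kcal/mol.

The optimised saddle point has C3-H4 at 1.54 Å and N4-H4 at 1.19 Å and C2-C8 at 2.41 Å at the transition state. For the new bond to carbon, the forecast of 1.42 Å for C3-H4 came out 0.12 Å too short, which counts as a hit. On the nitrogen side of H4: the forecast of 1.27 Å for N4-H4 came out 0.08 Å too long, which counts as a hit. How far along are the three bonds? C2-C8 has made 70% of its change in bond order, while C3-H4 has made 31% of its change in bond order and N4-H4 has made 36% of its change in bond order.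

In short: a barrier of 49.5 kcal/mol above the reactant at B3LYP-D3/TZVP; C3-H4 at 1.54 Å and N4-H4 at 1.19 Å and C2-C8 at 2.41 Å at the transition state.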